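First look at `C/[CH:6]=[CH:9]/[CH:2]=[CH2:7].N#Cc1cccc([CH:3]=[O:1])c1>>C[C@@H:6]1[CH:9]=[CH:2][CH2:7][C@H:3](c2cccc(C#N)c2)[O:1]1`: the forecaster thought that the methyl group on C6 would raise the nucleophilicity of the remote terminus C7. It expected the cyano group on the ring to make the carbonyl carbon C3 a better electrophile.

The step drawn here, read from left to right, is a hetero-Diels-Alder reaction of a diene with a heterodienophile. Partner A is `[CH2:7]=[CH:2]/[CH:9]=[CH:6]/C`, which bears C2, C6, C7 and C9, and partner B is `N#Cc1cccc([CH:3]=[O:1])c1`, which bears O1 and C3.

Reading the drawing for myself: C7-C3 forms and C6-O1 forms. These two new bonds close a six-membered ring through O1, C3, C7, C2, C9 and C6. C3-O1 drops to a single bond, C2-C9 rises to a double bond, and C7-C2 and C9-C6 each drop to a single bond. The methyl group stays on C6, and the aryl ring with its cyano group stays on C3. C7 ends up as the ring methylene, and C2 and C9 keep one hydrogen each and carry the only double bond of the new ring. The product drawing also fixes two stereocentres, at C3 and C6.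

The forecaster reasoned that the main interaction would run between C7 and C3. That bond should be well formed at the saddle point. The forecaster judged that C6-O1 would stay long, since it would join a poor nucleophile, the carbonyl oxygen, to a secondary carbon. For the barrier, the forecaster reasoned that the carbon-oxygen pi bond was strong and that the oxygen was a reluctant partner. The cyano group should help by lowering the acceptor orbital of the aldehyde. The methyl group should help slightly by raising the donor orbital of the diene, but the forecaster thought that neither effect would be strong. The forecaster assumed that both partners would still be far from the product geometry at the saddle point. The forecaster concluded that the transition state would be central.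

Now the calculation, taken in this order: geometry, bond orders, charge, orbitals, energy.

Start with the geometry, on the endo path, where the reacting atoms form a ring of six atoms. The optimised structure has a C7-C3 distance of 2.05 Å at the transition state. The forecast of 2.05 Å for C7-C3 is exactly the calculated value and counts as a hit. The oxygen side shows a C6-O1 distance of 2.01 Å. The forecast of 2.45 Å for C6-O1 is 0.44 Å longer than the calculated value. For comparison, the closed ring has a C7-C3 distance of 1.55 Å at the product end of the path and a C6-O1 distance of 1.44 Å. The path has a single stage.

How far have the bonds come at the saddle point? Charges are IAO charges and bond orders are Wiberg bond orders in the IAO basis, at B3LYP-D3(BJ)/def2-SVP. The bond order of C7-C3 at the transition state, 0.47, is larger than that of C6-O1, 0.37. In terms of progress, C7-C3 has made 48% of its change in bond order at the transition state, and C6-O1 has made 39% of its change in bond order. The two forming bonds have made 43% of their change in bond order on average, with a synchronicity of 0.90 at the transition state. Along the diene frame the computed values are a bond order of 1.46 for C2-C9 at the transition state, a bond order of 1.38 for C7-C2 and a bond order of 1.40 for C9-C6. The carbonyl bond stands at a bond order of 1.40 for C3-O1. The blind forecast that the transition state would be central holds: this is a central transition state.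

Which way does charge move between the two molecules? Partner A has given up 0.26 e of charge at the transition state, and partner B has taken up 0.26 e of charge at the transition state.

Orbitals, written out for later: partner A offers the HOMO of partner A at -6.2 eV at B3LYP-D3(BJ)/def2-SVP and the LUMO of partner A at -0.8 eV at B3LYP-D3(BJ)/def2-SVP. Partner B offers the HOMO of partner B at -7.6 eV at B3LYP-D3(BJ)/def2-SVP and the LUMO of partner B at -2.5 eV at B3LYP-D3(BJ)/def2-SVP. Pairing them across the two molecules, the gap from the HOMO of partner A to the LUMO of partner B at B3LYP-D3(BJ)/def2-SVP, 3.7 eV, is smaller than the gap from the HOMO of partner B to the LUMO of partner A at B3LYP-D3(BJ)/def2-SVP, 6.8 eV.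

What does this arrangement cost in energy? Unless the sentence names something else, read every energy as electronic energy with zero-point energy at ωB97M-V/def2-TZVP on geometries from B3LYP-D3(BJ)/def2-SVP in the gas phase and every barrier as measured from the separated molecules. The two bent partners meet with an electronic interaction energy of -25.4 kcal/mol between the two distorted partners at the transition state at B3LYP-D3(BJ)/def2-SVP in the gas phase. The 27.8 kcal/mol of electronic energy to distort partner A, the 13.5 kcal/mol of electronic energy to distort partner B and the electronic interaction energy of -25.4 kcal/mol between them add up to the barrier of 15.9 kcal/mol in electronic energy above the separated molecules at B3LYP-D3(BJ)/def2-SVP in the gas phase.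

Over the whole step, the calculation has a reaction energy of -22.0 kcal/mol at ωB97M-V/def2-TZVP//B3LYP-D3(BJ)/def2-SVP in the gas phase, in electronic energy with zero-point energy, between the separate, relaxed molecules of the two sides. And the climb to the saddle point comes out as a barrier of 22.4 kcal/mol at ωB97M-V/def2-TZVP//B3LYP-D3(BJ)/def2-SVP in the gas phase, in electronic energy with zero-point energy, above the separated molecules. The blind forecast of 27.5 kcal/mol for the barrier in electronic energy with zero-point energy above the separated molecules at ωB97M-V/def2-TZVP//B3LYP-D3(BJ)/def2-SVP in the gas phase lies 5.1 kcal/mol over the calculated value.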